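`O=[N+]([O-])c1cccc([CH2:2]/[CH:1]=[CH:7]\[CH:5]=[CH:6]/[CH:11]=[CH2:4])c1`

How does H2 travel from C2 to C4 in this molecule, and how high is the climb?

Let us begin with the drawing: `O=[N+]([O-])c1cccc([CH2:2]/[CH:1]=[CH:7]\[CH:5]=[CH:6]/[CH:11]=[CH2:4])c1>>O=[N+]([O-])c1cccc(/[CH:2]=[CH:1]/[CH:7]=[CH:5]\[CH:6]=[CH:11]/[CH3:4])c1`. C2 carries H2, a second hydrogen and a benzene ring, and the ring bears a nitro group meta to C2. C2 also holds C1, the start of the chain C1, C7, C5, C6, C11, C4. That chain has three double bonds, C1-C7, C5-C6 and C11-C4, and C4 is a methylene end. H2 sits on one end of this chain and has to reach the other.

One bond forms, H2-C4, and one breaks, H2-C2. C2-C1, C7-C5 and C6-C11 each rise to a double bond, while C1-C7, C5-C6 and C11-C4 each drop to a single bond. Only the hydrogen moves between atoms. The rest is a shift of the double bonds along the chain.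

Charges are IAO charges and bond orders are Wiberg bond orders in the IAO basis, at B3LYP-D3(BJ)/def2-SVP.

From the structures one would expect conjugation to drive the step. The forecaster reasoned that the ring would join an extended polyene in the product. It thought that H2 should leave a benzylic carbon easily, but that a shift across an open chain would still be geometrically demanding. The forecaster pictured H2 roughly midway between C2 and C4, with an early saddle point. The forecaster concluded that H2-C2 would be further along than H2-C4. It also guessed a length for each of the two bonds.

Now the transition state itself. The bond that breaks starts with H2-C2 at 1.11 Å at the reactant end of the path, and the bond that forms finishes with H2-C4 at 1.11 Å at the product end of the path. Between these two ends, the optimised saddle point has lengths of 1.41 Å for H2-C4 and 1.34 Å for H2-C2 at the transition state. For the bond to C2, the forecast of 1.43 Å for H2-C2 came out 0.09 Å too long, which counts as a hit. The forecast of 1.47 Å for H2-C4 came out 0.06 Å too long, which counts as a hit.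

How far has each bond come? The saddle point carries an H2-C2 bond order of 0.48 beside an H2-C4 bond order of 0.42. H2-C2 has made 49% of its change in bond order, and H2-C4 has made 44% of its change in bond order. As for the balance between the two bonds, the blind forecast that H2-C2 would be further along than H2-C4 at the transition state does not hold: at the transition state, H2-C2 and H2-C4 are about equally far along.

Along the chain, the saddle point shows a C2-C1 bond order of 1.27 at the transition state, a C7-C5 bond order of 1.37 and a C6-C11 bond order of 1.41. Beside these stand a C1-C7 bond order of 1.51, a C5-C6 bond order of 1.46 and a C11-C4 bond order of 1.41. The transition state is central, and along the path the bonds change in one stage.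

So how high is the climb? What follows is electronic energy at ωB97M-V/def2-TZVP on geometries from B3LYP-D3(BJ)/def2-SVP in the gas phase wherever nothing else is named, with each barrier counted from the reactant at its lowest located minimum. The calculation gives a barrier of 25.1 kcal/mol in electronic energy above the reactant at its lowest located minimum at ωB97M-V/def2-TZVP//B3LYP-D3(BJ)/def2-SVP in the gas phase. The blind forecast of 24.0 kcal/mol for the barrier in electronic energy above the reactant at its lowest located minimum at ωB97M-V/def2-TZVP//B3LYP-D3(BJ)/def2-SVP in the gas phase came out 1.1 kcal/mol too low, which counts as a hit. And where does the step end? It closes with a reaction energy in electronic energy between the separate, relaxed molecules of the two sides at ωB97M-V/def2-TZVP//B3LYP-D3(BJ)/def2-SVP in the gas phase that comes to -4.6 kcal/mol.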